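Start with what is drawn. Take the alcohol `C=C(C)[CH:8]([OH:6])[C:2](=C)C`: its carbinol carbon C8 carries the hydroxyl group, made up of O6 and H6, along with one hydrogen and two isopropenyl groups. C2 is the inner alkene carbon of one of those isopropenyl groups, and it bears a methyl group and a methylene end. Its partner is the imine `[CH2:7]=[NH:9]`, where C7 is a bare methylene end and N9 carries a single hydrogen. Here is the whole change with the reacting atoms labelled: `[NH:9]=[CH2:7].C=C(C)[CH:8]([OH:6])[C:2](=C)C>>C=C(C)[CH:8]=[O:6].C=[C:2](C)[CH2:7][NH2:9]`.

Now read off what has to happen. Two bonds form, C7-C2 and N9-H6. Two bonds break, C2-C8 and H6-O6. C8-O6 rises to a double bond, and C7-N9 drops to a single bond. You can see that the isopropenyl group leaves C8 for C7, and H6 leaves O6 for N9. The products are the aldehyde `C=C(C)[CH:8]=[O:6]` and the amine `C=[C:2](C)[CH2:7][NH2:9]`. Count the reacting atoms H6, O6, C8, C2, C7 and N9: at the transition state they form a ring of six atoms.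

What would you expect from these structures alone, with no computer at hand? The forecaster reasoned that the imine nitrogen was basic and the hydroxyl proton acidic, so the proton transfer should lead. The oxygen should then take on alkoxide character and C7 iminium character, and that should loosen C2-C8. The forecaster concluded that N9-H6 should change before C7-C2. The forecaster pictured two stages within the passage, with the proton largely across and the heavy-atom bonds exchanging only then. Moving a vinylic carbon between two centres should be costly, since a carbon with one bond partly broken and another partly formed would be poorly stabilised. The forecaster expected the barrier to lie above typical hydrogen transfers and beneath the thermal cleavage of an unactivated carbon-carbon bond. The conjugated aldehyde should lower the product side, and the forecaster reasoned that this would pull the transition state to the middle of the path.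

Now walk the path with the calculation in hand. Two conventions come first. Barriers are counted from the complex of the two partners; unless something else is named they are given in electronic energy, in the gas phase, at B3LYP-D3(BJ)/def2-SVP. Bond orders are Wiberg bond orders in the IAO basis.

What should you look at on the climb? Watch the gap between C7 and C2, and watch the proton between O6 and N9. Here is one point on the way up: at 26% of the stretch of the path in which the bonds change the electronic energy at B3LYP-D3(BJ)/def2-SVP in the gas phase is 29.4 kcal/mol above the complex of the two partners, with C7-C2 at 2.22 Å (bond order 0.17), N9-H6 at 1.49 Å (0.23), C2-C8 at 1.68 Å (0.88), H6-O6 at 1.01 Å (0.65).

Where does the transition state lie? The transition state comes at 48% of the stretch of the path in which the bonds change. As for the position of that saddle, the blind forecast that the transition state would be central holds: judged by how far the bond changes have come, the transition state is central.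

And how high is it? The summit stands at a barrier of 46.3 kcal/mol in electronic energy above the complex of the two partners at B3LYP-D3(BJ)/def2-SVP in the gas phase. Beside it, the single-point treatment of the same geometry comes to a barrier of 55.3 kcal/mol in electronic energy above the complex of the two partners at ωB97M-V/def2-TZVP//B3LYP-D3(BJ)/def2-SVP in the gas phase. The blind forecast of 36.0 kcal/mol for the barrier in electronic energy above the complex of the two partners at B3LYP-D3(BJ)/def2-SVP in the gas phase was 10.3 kcal/mol too low.

Do the bonds change together or one after the other? Compare the new N-H bond with the carbon-carbon bond that breaks. N9-H6 is half changed at 39% of the stretch of the path in which the bonds change, and C2-C8 is half changed at 57% of that stretch. Along the path C2-C8 lags behind N9-H6, and along the path H6-O6 changes before C2-C8. Now take the two new bonds of the ring: the blind forecast that N9-H6 would change before C7-C2 along the path has the numbers leaning in its favour: the bond orders put N9-H6 slightly ahead, though the lead is not large enough on every measure for a firm call. The forecast that the path would run in two stages does not hold: the path has a single stage.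

Go on to the far side of the saddle. What has become of the two bonds that break, and of the two that form? Look at all four again. At 74% of the stretch of the path in which the bonds change the electronic energy at B3LYP-D3(BJ)/def2-SVP in the gas phase is 30.3 kcal/mol above the complex of the two partners, with C7-C2 at 1.78 Å (bond order 0.79), N9-H6 at 1.03 Å (0.82), C2-C8 at 2.08 Å (0.26), H6-O6 at 1.66 Å (0.09).

At 74% of that stretch the path is not yet at its end: the energy there lies 40.0 kcal/mol above the minimum at the product end of the path. Overall the step has a reaction energy in electronic energy between the minima at the two ends of the path at B3LYP-D3(BJ)/def2-SVP in the gas phase that comes to -9.7 kcal/mol.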